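At which point of its path does the saddle point of this step lie, and where does that place the step in its class?

At the reactant end of the path, before any bond has started to change, there is one molecule, and the whole reaction as drawn is `C[C:10]1=[C:5](c2cccc(C(F)(F)F)c2)[O:3][C:4](=[O:6])[C:2]1=[O:9]>>C[C:10]([C:5](c1cccc(C(F)(F)F)c1)=[O:3])=[C:2]=[O:9].[C-:4]#[O+:6]`. As drawn, from left to right, this step is a loss of carbon monoxide from a furan-2,3-dione to an alpha-oxoketene.

The reactant has a five-membered ring of one oxygen and four carbons. Going round from the oxygen, the ring atoms are O3, C4, C2, C10 and C5, and C5 is bonded back to O3. C4 carries O6 and C2 carries O9, each as a carbonyl oxygen, so two carbonyl carbons stand side by side in the ring, joined by C4-C2. The one carbon-carbon double bond of the ring is C10-C5. C10 bears a methyl group. C5 bears a phenyl ring with a trifluoromethyl group in a meta position. C4 and C2 bear no group beyond their oxygens and their ring neighbours. O3 thus stands between the aryl-bearing C5 and the carbonyl carbon C4, and C2 stands next to the methyl-bearing C10.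

Two bonds break: O3-C4 and C4-C2. These are the two bonds that hold C4 in the ring, and C4 departs with O6 as `[C-:4]#[O+:6]`. In that product C4-O6 rises to a triple bond, and the drawn structure puts a formal negative charge on C4 and a formal positive charge on O6. No pair of atoms that was unbonded becomes bonded. The other ring atoms stay in one open molecule, `C[C:10](=[C:2]=[O:9])[C:5](=[O:3])c1cccc(C(F)(F)F)c1`. In it O3-C5 rises to a double bond, which makes C5 a ketone carbon that still bears the aryl ring. C10-C5 drops to a single bond. C2-C10 rises to a double bond. C2 is now the central carbon of the ketene unit, with O9 at one end of that unit and the methyl-bearing C10 at the other. No bond of the methyl group or of the aryl ring changes in the drawn structures.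

How far a bond has come means the share that it has made of its change in Wiberg bond order between the path's two ends; energies are electronic, at B3LYP-D3(BJ)/def2-SVP, in the gas phase, counted from the minimum at the reactant end of the path. 35.2 kcal/mol is the barrier, +25.0 kcal/mol the reaction energy. The saddle point in numbers: O3-C4 2.13 Å (bond order 0.21) and C4-C2 2.14 Å (bond order 0.31). 72%: so far, on the mean, the two breaking bonds have come at the saddle point; over 158 steps of the class, computed alike, the median is 69%, and the middle eight tenths run from 65% to 74%: this step lies inside that span. Of these steps the half with a reaction energy of +18.8 kcal/mol or under has its saddle points at a median of 67%, the other half at 72%: in this class the bonds have come less far at the saddle points of the less uphill steps; this step is of the more uphill half. Its class beside two others computed alike, in the order of their median reaction energies; each gives that median and the median of how far the bonds have come at the saddle points: a 1,3-dipolar cycloaddition of a nitrile ylide to an alkene, 166 steps: -61.9 kcal/mol, 23%; a 6 pi electrocyclic ring closure, 174 steps: -22.7 kcal/mol, 40%; this step's class, 158 steps: +18.8 kcal/mol, 69%. Of every 100 steps of this step's class 78 have the bond in O3-C4's place further along at the saddle point, 0 the one in C4-C2's place, and in 22 the two are level or no call can be made; in this step O3-C4 is the further along. In this step's class the bonds have come within 5 points of the class's median in eight of ten or more of the steps: so much to allow for on a next step of the class; less far the less uphill that next step is. On the same geometries the more reliable ωB97M-V/def2-TZVP gives this step a reaction energy of +17.0 kcal/mol. At ωB97M-V/def2-TZVP the median reaction energy for this step's class would be about +12 kcal/mol in place of +18.8 kcal/mol. At ωB97M-V/def2-TZVP the median reaction energy for the 1,3-dipolar cycloaddition of a nitrile ylide to an alkene would be about -70 kcal/mol in place of -61.9 kcal/mol.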